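We stand at the reactant end of the path, with the two partners as drawn. On the left of the board is `[S-:3][N+:8]#[C:2]c1ccccc1`: a phenyl ring on C2, C2 triply bonded to N8, and N8 carrying S3, with the formal plus charge on N8 and the formal minus charge on S3. On the right is `[CH:1]#[C:4]OC`, where C4 bears the methoxy group and is triply bonded to C1, and C1 carries the one hydrogen of the alkyne. The two molecules are separate species here.

At the far side of the board we draw the product, `CO[c:4]1[cH:1][c:2](-c2ccccc2)[n:8][s:3]1`, a five-membered ring made of C4, S3, N8, C2 and C1. The phenyl ring stays on C2 and the methoxy group stays on C4. Reading across the arrow, two bonds form: C2-C1 and S3-C4. C2-N8 and C1-C4 start as triple bonds and end as bonds of the ring, with their order down.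

Two questions go on the board. Where along the path does the transition state lie? And do C2-C1 and S3-C4 change together, or one after the other?

We need two conventions in the corner of the board. Energies are given in electronic energy at B3LYP-D3(BJ)/def2-SVP in the gas phase, unless something else is named, and a barrier is counted from the complex of the two partners. For the bonds, the bond orders are of Wiberg's kind, in the IAO basis and the charges are IAO charges.

We take the whole path in view, and the path has a single stage. Now we look at the two pairs of atoms that are to be joined, C2 with C1 and S3 with C4. At 23% of the stretch of the path in which the bonds change the electronic energy at B3LYP-D3(BJ)/def2-SVP in the gas phase is 15.9 kcal/mol above the complex of the two partners, with C2-C1 at 2.34 Å (bond order 0.21), S3-C4 at 2.71 Å (0.20).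

Where, then, is the transition state? The transition state comes at 23% of the stretch of the path in which the bonds change, and judged by how far the bond changes have come, the transition state is early. How high is the climb to it? The calculation gives a 15.9 kcal/mol barrier in electronic energy above the complex of the two partners at B3LYP-D3(BJ)/def2-SVP in the gas phase, and beside it we write a 17.3 kcal/mol barrier in electronic energy above the complex of the two partners at ωB97M-V/def2-TZVP//B3LYP-D3(BJ)/def2-SVP in the gas phase.

Now we set the two new bonds against each other. Which of them has come further at the transition state? At the transition state, S3-C4 and C2-C1 are about equally far along. And where along the stretch does each one reach its midpoint? C2-C1 is half changed at 45% of the stretch of the path in which the bonds change, and S3-C4 is half changed at 49% of that stretch.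

Our finger moves on to the product end of the stretch, with the five-membered ring in view. At 99% of the stretch of the path in which the bonds change the electronic energy at B3LYP-D3(BJ)/def2-SVP in the gas phase is 63.2 kcal/mol below the complex of the two partners, with C2-C1 at 1.48 Å (bond order 1.19), S3-C4 at 1.88 Å (1.05).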